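The reactant `CCS[C@H]1C[C@@H:7]2[CH:1]=[N:8][C@@:9]1(C)[N:4]=[N:6]2` is a bicycle in which an azo unit of N4 and N6 spans C9 and C7. C9 carries a methyl group, is bonded to N8, and stands next to the ring carbon with the ethylthio group. C7 carries one hydrogen and is joined to N6, C1 and a methylene group. C1 and N8 make up the imine. As drawn, the step runs `CCS[C@H]1C[C@@H:7]2[CH:1]=[N:8][C@@:9]1(C)[N:4]=[N:6]2>>CCS[C@H]1C[CH:7]=[CH:1][N:8]=[C:9]1C.[N:6]#[N:4]`.

As drawn, from left to right, this step is a retro-Diels-Alder loss of dinitrogen from the bicyclic adduct of an azine and an alkene.

Reading the two sides against each other, C9-N4 and N6-C7 break, and N4 and N6 leave as dinitrogen. In the product ring, C9-N8 rises to a double bond, as does C7-C1, while C1-N8 drops to a single bond.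

From the structures one would expect the strength of the dinitrogen triple bond to drive the reaction. The forecaster reasoned that opening the bicyclic cage should add to this and that the conjugated imine-alkene system of the product should add further. The forecaster argued that the azo bridge should make the cleavage easier than in an all-carbon case. It reasoned that the nitrogens would tighten toward a triple bond and stabilise the departing fragment. C9 and C7 should also accommodate their new trigonal character well. The forecaster thought the barrier could not be trivially low because two strong bonds would have to stretch at once.

Unless something else is named, an energy here is an electronic energy at ωB97M-V/def2-TZVP on geometries from B3LYP-D3(BJ)/def2-SVP in the gas phase, and a barrier is counted from the reactant at its lowest located minimum.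

The calculation gives this step a barrier of 12.1 kcal/mol in electronic energy above the reactant at its lowest located minimum at ωB97M-V/def2-TZVP//B3LYP-D3(BJ)/def2-SVP in the gas phase.

The blind forecast of 27.0 kcal/mol for the barrier in electronic energy above the reactant at its lowest located minimum at ωB97M-V/def2-TZVP//B3LYP-D3(BJ)/def2-SVP in the gas phase was 14.9 kcal/mol too high.

The path offers a second starting point. Measured from its reactant end, the same saddle point has a barrier of 10.4 kcal/mol in electronic energy above the minimum at the reactant end of the path at ωB97M-V/def2-TZVP//B3LYP-D3(BJ)/def2-SVP in the gas phase.

The level of theory comes next. With the saddle point and the minima on both sides kept as optimised at B3LYP-D3(BJ)/def2-SVP, the barrier in electronic energy above the reactant at its lowest located minimum in the gas phase comes to 8.6 kcal/mol at B3LYP-D3(BJ)/def2-SVP, 8.9 kcal/mol at B3LYP-D3(BJ)/6-31G(d), 12.1 kcal/mol at M06-2X/6-31G(d), 12.0 kcal/mol at PBE0-D3(BJ)/def2-SVP and 12.1 kcal/mol at ωB97M-V/def2-TZVP.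

Each change of level has its own shift. First, going from B3LYP-D3(BJ)/def2-SVP to B3LYP-D3(BJ)/6-31G(d)//B3LYP-D3(BJ)/def2-SVP, in electronic energy in the gas phase, moves the barrier, counted from the reactant at its lowest located minimum, by 0.3 kcal/mol, which counts as about the same. Next, going from B3LYP-D3(BJ)/def2-SVP to M06-2X/6-31G(d)//B3LYP-D3(BJ)/def2-SVP, in electronic energy in the gas phase, raises the barrier, counted from the reactant at its lowest located minimum, by 3.5 kcal/mol. Finally, going from B3LYP-D3(BJ)/def2-SVP to PBE0-D3(BJ)/def2-SVP//B3LYP-D3(BJ)/def2-SVP, in electronic energy in the gas phase, raises the barrier, counted from the reactant at its lowest located minimum, by 3.4 kcal/mol.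

Continuum media come last. Going from the gas phase to a conductor-like polarizable continuum model of acetonitrile at B3LYP-D3(BJ)/def2-SVP, in electronic energy, moves the barrier, counted from the reactant at its lowest located minimum, by 0.9 kcal/mol, which counts as about the same, and going from the gas phase to the SMD (solvation model based on density) continuum model of acetonitrile at B3LYP-D3(BJ)/def2-SVP, in electronic energy, raises the barrier, counted from the reactant at its lowest located minimum, by 1.6 kcal/mol. Going from the gas phase to a conductor-like polarizable continuum model of toluene at B3LYP-D3(BJ)/def2-SVP, in electronic energy, moves the barrier, counted from the reactant at its lowest located minimum, by 0.6 kcal/mol, which counts as about the same, and going from the gas phase to the SMD (solvation model based on density) continuum model of toluene at B3LYP-D3(BJ)/def2-SVP, in electronic energy, moves the barrier, counted from the reactant at its lowest located minimum, by 1.0 kcal/mol, which counts as about the same.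

What remains is where the step leads. The path ends with a -37.0 kcal/mol reaction energy in electronic energy between the minima at the two ends of the path at ωB97M-V/def2-TZVP//B3LYP-D3(BJ)/def2-SVP in the gas phase. The same two ends carry a -35.3 kcal/mol reaction energy in electronic energy between the minima at the two ends of the path at B3LYP-D3(BJ)/def2-SVP in the gas phase. The two sides also have a -35.7 kcal/mol reaction energy in electronic energy between the separate, relaxed molecules of the two sides at ωB97M-V/def2-TZVP//B3LYP-D3(BJ)/def2-SVP in the gas phase.

The blind forecast of -50.0 kcal/mol for the reaction energy in electronic energy between the separate, relaxed molecules of the two sides at ωB97M-V/def2-TZVP//B3LYP-D3(BJ)/def2-SVP in the gas phase was 14.3 kcal/mol too low.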